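Which bonds have to be made and which broken, atom label by atom label, can be read from the reaction as drawn: `FC(F)[C:2]#[N+:1][S-:7].FC(F)(F)[N:3]=[CH2:4]>>FC(F)[C:2]1=[N:1][S:7][N:3](C(F)(F)F)[CH2:4]1`. The step drawn here, read from left to right, is a 1,3-dipolar cycloaddition of a nitrile sulfide to an imine. This way round is one of two ways in which these two partners could add; calculation alone does not settle which way such partners take in an experiment. On the left stands the nitrile sulfide `FC(F)[C:2]#[N+:1][S-:7]`, a chain of the three atoms C2, N1 and S7 in which C2 and N1 share a triple bond. N1 bears a formal positive charge and the terminal S7 a formal negative charge, while C2 at the other end of the chain carries a difluoromethyl group. Its partner is the imine `[CH2:4]=[N:3]C(F)(F)F`, whose double bond joins the methylene end C4, with its two hydrogens, to N3, and N3 carries a trifluoromethyl group. The right side holds one neutral molecule, `FC(F)[C:2]1=[N:1][S:7][N:3](C(F)(F)F)[CH2:4]1`, with a five-membered ring of C2, N1, S7, N3 and C4. Two bonds form: C2-C4 joins the carbon end of the nitrile sulfide to the methylene carbon, and S7-N3 joins its sulfur end to the imine nitrogen. No pair of atoms bonded on the left comes apart completely. C4-N3 drops to a single bond. C2-N1, triple on the left, is drawn as a double bond on the right. Neither formal charge remains on N1 or S7 in the product. A reaction energy here is the product side's energy less the reactant side's, taken between the separate, relaxed molecules of the two sides; throughout this class two molecules become one; a single level serves throughout, B3LYP-D3(BJ)/def2-SVP in the gas phase, for geometries and harmonic frequencies too; 298.15 K, every species an ideal gas at 1 atm. The correction of this step is +17.6 kcal/mol: its reaction energy is -39.6 kcal/mol in electronic energy and -22.0 kcal/mol in free energy. Two molecules end as one, so free motion has turned into vibration: the entropy term alone comes to +15.3 kcal/mol; zero-point energy and thermal enthalpy make up the other +2.3 kcal/mol of the correction. Whatever the class, over 22,021 computed steps in which two molecules become one, the largest with 28 non-hydrogen atoms, the middle one of the corrections is +18.1 kcal/mol; four in five stay between +16.1 kcal/mol and +19.7 kcal/mol; a step of an unknown class can go by this: add 18.1 kcal/mol to its electronic reaction energy, give or take 2.0 kcal/mol. That count is mostly of cycloadditions, though, and a whole class of any kind can lie outside its margin, often at about 15 kcal/mol. Among 69 counted steps of this class the median correction is +17.5 kcal/mol; +15.9 kcal/mol to +18.8 kcal/mol holds four in five; the step told here stands inside that range. The finer rule puts the reaction energy in free energy of a further step of the class at its electronic reaction energy plus 17.5 kcal/mol, margin 1.6 kcal/mol, as far as that range reaches from the median; such a margin covers the correction alone and says nothing of how accurate either reaction energy is. Worked on this step, the rule by the count of molecules gives -21.5 kcal/mol; computed: -22.0 kcal/mol; 0.5 kcal/mol apart, inside the count's margin of 2.0 kcal/mol. The class's rule yields -39.6 kcal/mol plus 17.5 kcal/mol, that is -22.1 kcal/mol, and leaves 0.1 kcal/mol to the computed -22.0 kcal/mol: inside the class's margin of 1.6 kcal/mol; the nearer estimate is the class's. B3LYP-D3(BJ)/def2-SVP puts this step's electronic reaction energy too high: on the same geometries ωB97M-V/def2-TZVP gives -49.0 kcal/mol.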